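`FC(F)(F)/[CH:4]=[CH:6]/[CH:8]=[CH2:5].CCC(=O)/[CH:1]=[CH:2]/C`

Question: how high is the barrier of this addition, how does the number vary with the level of theory, and where does the step lead?

On the diene, a trifluoromethyl group sits on C4, and the far end, C5, is a bare methylene end. On the dienophile, a propanoyl group sits on C1 and a methyl group sits on C2. The step as drawn is `FC(F)(F)/[CH:4]=[CH:6]/[CH:8]=[CH2:5].CCC(=O)/[CH:1]=[CH:2]/C>>CCC(=O)[C@H:1]1[C@H:4](C(F)(F)F)[CH:6]=[CH:8][CH2:5][C@@H:2]1C`. C4-C1 and C5-C2 form and close a ring of six members. C6-C4, C5-C8 and C2-C1 each drop to a single bond, and C8-C6 rises to a double bond. As drawn, from left to right, this step is a Diels-Alder reaction.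

The forecaster reasoned that the ketone should make this alkene a reasonable partner. It thought that the trifluoromethyl group would draw density from the very end that must donate. It expected the methyl group on C2 to slow the approach further. The forecaster concluded that these effects would push the barrier up. The forecaster reasoned that trading two pi bonds for two new single bonds should release a great deal of energy. It expected the groups on the new ring to offset part of that gain. The lost conjugation between ketone and alkene should offset a further part.

What follows is electronic energy at ωB97M-V/def2-TZVP on geometries from B3LYP-D3(BJ)/def2-SVP in the gas phase, with each barrier counted from the separated molecules, wherever nothing else is named. The calculation gives a barrier of 18.2 kcal/mol in electronic energy above the separated molecules at ωB97M-V/def2-TZVP//B3LYP-D3(BJ)/def2-SVP in the gas phase. The blind forecast of 25.0 kcal/mol for the barrier in electronic energy above the separated molecules at ωB97M-V/def2-TZVP//B3LYP-D3(BJ)/def2-SVP in the gas phase turned out 6.8 kcal/mol too high.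

The same saddle point can be quoted at other levels. One set of structures, the saddle point and the minima on both sides as optimised at B3LYP-D3(BJ)/def2-SVP, gives a barrier in electronic energy above the separated molecules in the gas phase of 10.4 kcal/mol at B3LYP-D3(BJ)/def2-SVP, 13.4 kcal/mol at PBE0-D3(BJ)/def2-TZVP, 19.5 kcal/mol at ωB97X-D/def2-TZVP and 18.2 kcal/mol at ωB97M-V/def2-TZVP. Counted as a shift, with B3LYP-D3(BJ)/def2-SVP as the reference, PBE0-D3(BJ)/def2-TZVP//B3LYP-D3(BJ)/def2-SVP gives a barrier, counted from the separated molecules, that is 3.0 kcal/mol higher, in electronic energy in the gas phase. In the same way, with B3LYP-D3(BJ)/def2-SVP as the reference, ωB97X-D/def2-TZVP//B3LYP-D3(BJ)/def2-SVP gives a barrier, counted from the separated molecules, that is 9.1 kcal/mol higher, in electronic energy in the gas phase.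

The step ends in the ring product. The path has a reaction energy that comes to -39.1 kcal/mol in electronic energy between the minima at the two ends of the path at ωB97M-V/def2-TZVP//B3LYP-D3(BJ)/def2-SVP in the gas phase. The geometry's own level yields a reaction energy that comes to -35.0 kcal/mol in electronic energy between the minima at the two ends of the path at B3LYP-D3(BJ)/def2-SVP in the gas phase. The separated molecules give a reaction energy that comes to -46.9 kcal/mol in electronic energy between the separate, relaxed molecules of the two sides at ωB97M-V/def2-TZVP//B3LYP-D3(BJ)/def2-SVP in the gas phase. Turning to the reaction energy, the blind forecast of -36.0 kcal/mol for the reaction energy in electronic energy between the separate, relaxed molecules of the two sides at ωB97M-V/def2-TZVP//B3LYP-D3(BJ)/def2-SVP in the gas phase turned out 10.9 kcal/mol too high.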